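The forecaster thought of silicon on its first look at the two structures. The drawing is `C[SiH:1](C)[C@H:8]1[CH:7]=[CH:5][CH:6]=[C:4]1c1ccc(Cl)cc1>>C[SiH:1](C)[C@@:4]1(c2ccc(Cl)cc2)[CH:8]=[CH:7][CH:5]=[CH:6]1`. The dimethylsilyl group stands on the saturated ring carbon C8, and the chlorophenyl group stands on the neighbouring ring carbon C4. Silicon has to leave C8 and bond to C4, so Si1-C8 breaks and Si1-C4 forms. Around the five-membered ring, C8-C7 and C6-C5 rise to double bonds, and C4-C6 and C5-C7 drop to single bonds. As drawn, from left to right, this step is a [1,5]-sigmatropic shift of a silyl group around a cyclopentadiene ring.

The forecaster reasoned that the large, diffuse valence orbitals of silicon would let it bridge C8 and C4 at once. Both partial bonds to silicon should then be stretched beyond a normal single bond, with silicon roughly midway between the two carbons. The forecaster expected the product to lie somewhat above the reactant, since the chlorophenyl group would lose its conjugation with the ring double bonds on the new quaternary carbon. That, the forecaster reasoned, should make the forming bond to C4 a little longer than the breaking bond to C8 (a mistaken inference, since by Hammond's postulate an uphill step favours a later transition state with a shorter forming bond), though the transition state should stay central. The ease of silyl migration should keep the barrier down, and building the quaternary centre should add only a mild penalty.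

The calculation locates a saddle point with a single imaginary frequency of 288i cm-1. The old bond starts out as Si1-C8 at 1.94 Å at the reactant end of the path. Next comes Si1-C8 at 2.20 Å at the transition state. The forecast of 2.30 Å for Si1-C8 is 0.10 Å longer than the calculated value and counts as a hit. For the new bond, the optimised structure has Si1-C4 at 2.22 Å. The forecast of 2.38 Å for Si1-C4 is 0.16 Å longer than the calculated value. This bond ends as Si1-C4 at 1.97 Å at the product end of the path.

Lengths are one measure, and bond orders are another. Here bond orders are Wiberg bond orders in the IAO basis and charges are IAO charges, at B3LYP-D3(BJ)/def2-SVP. Around silicon the calculation has Si1-C8 with a bond order of 0.39 at the transition state and Si1-C4 with a bond order of 0.36. In the ring it has C8-C7 with a bond order of 1.35 and C6-C5 with a bond order of 1.45. The other pair of ring bonds stands as C4-C6 with a bond order of 1.30 and C5-C7 with a bond order of 1.43.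

How far has each bond to silicon come by then? Si1-C8 has made 52% of its change in bond order, and Si1-C4 has made 48% of its change in bond order. The two forming and breaking bonds have made 50% of their change in bond order on average. The blind forecast that the transition state would be central holds: this is a central transition state. Si1-C8 and Si1-C4 are about equally far along at the transition state, with a synchronicity of 0.96 at the transition state. Along the path Si1-C8 and Si1-C4 change together, and the path has a single stage.

That leaves the energies. Throughout, unless something else is named, an energy here is a free energy (harmonic, 1 M) at PBE0-D3(BJ)/def2-TZVP on geometries from B3LYP-D3(BJ)/def2-SVP in the gas phase, and a barrier is counted from the minimum at the reactant end of the path. Between the two structures as drawn the calculation has a reaction energy of 5.8 kcal/mol in free energy (harmonic, 1 M) between the minima at the two ends of the path at PBE0-D3(BJ)/def2-TZVP//B3LYP-D3(BJ)/def2-SVP in the gas phase. The climb to the saddle point comes out as a barrier of 14.1 kcal/mol in free energy (harmonic, 1 M) above the minimum at the reactant end of the path at PBE0-D3(BJ)/def2-TZVP//B3LYP-D3(BJ)/def2-SVP in the gas phase. The blind forecast of 17.0 kcal/mol for the barrier in free energy (harmonic, 1 M) above the minimum at the reactant end of the path at PBE0-D3(BJ)/def2-TZVP//B3LYP-D3(BJ)/def2-SVP in the gas phase lies 2.9 kcal/mol over the calculated value.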